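`COC(=O)[C:9]1=[C:8](C(F)(F)F)[O:4][C:6](=[O:7])[C:3]1=[O:10]>>COC(=O)[C:9]([C:8](C(F)(F)F)=[O:4])=[C:3]=[O:10].[C-:6]#[O+:7]`

`CC[C:9]1=[C:8](C(F)(F)F)[O:4][C:6](=[O:7])[C:3]1=[O:10]>>CC[C:9]([C:8](C(F)(F)F)=[O:4])=[C:3]=[O:10].[C-:6]#[O+:7]`

Each of the two reactions drawn here, read from left to right, is a loss of carbon monoxide from a furan-2,3-dione to an alpha-oxoketene.

The methoxycarbonyl member and the ethyl member share a five-membered ring of four carbon atoms and one oxygen atom. Going round that ring, the oxygen O4 links C8 to the carbonyl carbon C6, which bears O7. C6 is bonded to a second carbonyl carbon, C3, which bears O10. C3 is bonded to C9, and C9 is double-bonded to C8, which carries a trifluoromethyl group in both members. Two ring bonds break, O4-C6 and C6-C3, and no new bond forms between atoms that were apart. The ring opens and C6 departs with O7. In the remaining chain, O4-C8 rises to a double bond, C3-C9 rises to a double bond, and C9-C8 drops to a single bond. The one group that differs stands on C9: a methoxycarbonyl group in the methoxycarbonyl member, an ethyl group in the ethyl member. That atom is one end of both C3-C9 and C9-C8. Neither breaking bond ends on it, and it lies two bonds from C6. The products of each member are carbon monoxide, built from C6 and O7 and drawn with a triple bond, and an open-chain alpha-oxoketene, in which C3 still holds O10 and C8 is a carbonyl carbon bearing O4.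

The numbers compared are electronic energies at B3LYP-D3(BJ)/def2-SVP; no lower barrier is named where the two lie within 1.0 kcal/mol; for either member a barrier is the height above the reactant at its lowest located minimum; each structure is the one optimised in the gas phase, with the solvent model added by a single-point calculation.

The methoxycarbonyl member comes to a barrier of 23.9 kcal/mol in the gas phase, the ethyl member to one of 28.4 kcal/mol, a gap of 4.5 kcal/mol with the methoxycarbonyl member as the lower.

In a conductor-like polarizable continuum model of toluene one finds a barrier of 25.0 kcal/mol for the methoxycarbonyl member and of 29.7 kcal/mol for the ethyl member: the two lie 4.7 kcal/mol apart, and the methoxycarbonyl member has the lower barrier.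

The change from the gas phase to the conductor-like model of toluene moves the methoxycarbonyl member's barrier by +1.1 kcal/mol and the ethyl member's by +1.3 kcal/mol; with its sign, as the ethyl member's barrier less the methoxycarbonyl member's, the gap reads +4.5 kcal/mol and then +4.7 kcal/mol: a move of 0.2 kcal/mol.

Taking the counted pairs of the class together, 345 pairs of 238 reactions, by size, the median move is 1.6 kcal/mol for a barrier and 0.2 kcal/mol for a gap, and eight gaps of ten move by 0.5 kcal/mol or less; 196 of the pairs have a gap that is called in the gas phase: in the conductor-like model of toluene the order is kept in 185 of these, turned round in none and too close to call in 11; this pair is one of those counted.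

Turning to a further pair of the class, the estimate of the gap in the conductor-like model of toluene is the gap in the gas phase, to within 0.5 kcal/mol in eight cases of ten; the barriers themselves move at least twice as far: 1.6 kcal/mol in the median against 0.2 kcal/mol; what is counted is what the change of medium does to a pair's gap, not the error of the continuum model.

This pair's gap moves by 0.2 kcal/mol, within the allowance of 0.5 kcal/mol; the methoxycarbonyl member has the lower barrier in the gas phase and in the conductor-like model of toluene alike: the order holds.

How often such an estimate holds was counted on some computed cases of the class; for further cases it may hold less often.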